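Look at what the forecaster had, and at what it lacked. It had the structures and the bonds that change; it had no number from any calculation. You are in the same seat. Here is the reaction as drawn: `[c:7]1([O-:6])n2c(cc(Cc3ccc(c(OC)c3)OC)nc2ccc1)=O.C[CH2:5][Br:2]>>c1cc(c(cc1Cc1cc(=O)n2c(n1)ccc[c:7]2[O:6][CH2:5]C)OC)OC.[Br-:2]`.

The change drawn is a displacement of halide from an alkyl halide by an aryloxide.

What can you read off? The substrate carries its negative charge on O6, and O6 sits on C7, a ring carbon next to the ring nitrogen. The bromoethane holds Br2 on its methylene carbon C5. Between the two sides, O6-C5 forms and C5-Br2 breaks. In the product O6 bears the ethyl group, and bromide stands alone.

What would you do with that? The forecaster reasoned that the charge on O6 would spread through the fused rings towards the ring carbonyl. It thought the anion would then behave like a stabilized phenoxide, less reactive than a simple alkoxide. The forecaster assumed that ion-dipole attraction would hold the partners in a bound pair well below the separated ones. The forecaster reasoned that the transition state would have to spread the charge from the large anion onto the departing bromide. The forecaster concluded that the barrier should stand above that of a hard alkoxide. It expected a less exothermic step than with an alkoxide, which should move the transition state somewhat later. The forecaster pictured C5-Br2 as clearly stretched and O6-C5 as long against the product bond.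

Now to the calculation. Both energies and geometries stem from OrbMol v2 (a neural network potential). The measure is gas-phase electronic energy, from the partners' complex, except where stated.

How high is the climb? This step has a 20.6 kcal/mol barrier, and the blind guess of 17.0 kcal/mol for the barrier came out 3.6 kcal/mol too low. The path began from a single starting conformer.

What does the saddle point look like? Wiberg bond orders and charges are those of GFN2-xTB. The calculation shows O6-C5 with a bond order of 0.31 at the saddle and C5-Br2 with a bond order of 0.52. Beside them stands C7-O6 with a bond order of 1.46. Around C5 the computed structure has an angle O6-C5-Br2 of 166° at the saddle.

And the charge, where has it gone? The substrate has given up charge at the transition state, and the bromoethane has taken up charge at the saddle point.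

That leaves you the two lengths. The bond that forms shows O6-C5 of length 1.44 Å at the path's end, and O6-C5 at 2.01 Å in the transition structure. The forecast of 1.97 Å for O6-C5 came out 0.04 Å too short. The bond that breaks shows C5-Br2 at 1.98 Å at the path's start, and C5-Br2 at 2.49 Å in the transition structure. The forecast of 2.40 Å for C5-Br2 came out 0.09 Å too short. The potential approximates ωB97M-V in def2-TZVPD.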